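The bonds to be made in `FC(F)(F)c1ccc([N:6]=[N+:3]=[N-:4])cc1.CO[C:7]#[C:1]C>>CO[c:7]1[n:6](-c2ccc(C(F)(F)F)cc2)[n:3][n:4][c:1]1C` are N6-C7 and N4-C1, and none has to be broken outright. The step drawn here, read from left to right, is a 1,3-dipolar cycloaddition of an azide to an alkyne. The azide is `[N-:4]=[N+:3]=[N:6]c1ccc(C(F)(F)F)cc1`, a chain of three nitrogen atoms in which N6 carries a benzene ring and N4 stands at the free end. That ring bears a trifluoromethyl group para to N6. As drawn, N6-N3 and N3-N4 are both double bonds, with the formal positive charge on N3 and the formal negative charge on N4. The alkyne is `C[C:1]#[C:7]OC`, whose C7-C1 triple bond has a methoxy group on C7, attached through oxygen, and a methyl group on C1. The drawing pairs the ends in one sense: N6, the nitrogen with the benzene ring, goes to C7, the carbon with the methoxy group, and the free end N4 goes to C1, the carbon with the methyl group. The product is `CO[c:7]1[c:1](C)[n:4][n:3][n:6]1-c1ccc(C(F)(F)F)cc1`, which holds a new five-membered ring of N6, N3, N4, C1 and C7, three nitrogen atoms and two carbon atoms. Its formal charges are gone, and C7-C1 is no longer a triple bond, nor are N6-N3 and N3-N4 the double bonds of the azide. The geometries come from B3LYP-D3(BJ)/def2-SVP; the barriers, electronic energies in the gas phase, count from the complex of the two partners. At B3LYP-D3(BJ)/def2-SVP this step's barrier is 20.7 kcal/mol, at ωB97M-V/def2-TZVP 24.7 kcal/mol: a move by +4.0 kcal/mol. The 93 steps of its class computed alike show +3.9 kcal/mol in the median for that change, eight of ten between +3.0 kcal/mol and +5.0 kcal/mol: this step lies inside that span. For a next step computed alike, put the ωB97M-V/def2-TZVP barrier at the B3LYP-D3(BJ)/def2-SVP barrier plus the class's median, allowance 1.1 kcal/mol: for eight of ten or more of the counted steps the allowance was enough. Taken as it is, this step's barrier at B3LYP-D3(BJ)/def2-SVP misses the one at ωB97M-V/def2-TZVP by 4.0 kcal/mol; after the median is added the sum, 24.6 kcal/mol, stands 0.1 kcal/mol away, within the allowance. This step belongs to the 93 steps counted.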